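Look at the groups around the reacting atoms in `C[CH:9]=[C:4]=O.COC=[C:6]=[O:3]>>CO/C=[C:6]1\[C@H:9](C)[C:4](=O)[O:3]1`. C9 carries a methyl group and is double-bonded to C4, the central carbon of its ketene. A methoxy group sits on the carbon next to C6, and C6 is double-bonded to O3. Now, which bonds have to change? Two bonds must form: C9-C6 and C4-O3. C9-C4 drops to a single bond, and C6-O3 drops to a single bond.

The step drawn here, read from left to right, is a [2+2] cycloaddition of two ketenes to a 4-alkylidene beta-lactone (the diketene type).

What should you expect from these structures alone? The forecaster reasoned that the nucleophilic carbon C9 would attack the electrophilic carbon C6 and that O3 would then close onto C4. It reasoned that the methyl group on C9 should lower the barrier somewhat. It thought that disrupting two cumulene pi systems and building the lactone ring should cost energy. And the overall energy of the step? The forecaster argued that making two sigma bonds from two cumulene pi bonds should release energy, and that the lactone ring should give part of it back. It thought that the enol ether double bond of the product should stabilise the lactone.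

Before any number, you need one convention: energies are given in electronic energy at ωB97M-V/def2-TZVP//B3LYP-D3(BJ)/def2-SVP in the gas phase, unless something else is named, and a barrier is counted from the separated molecules. So how high is the saddle point? The calculation gives a barrier of 12.9 kcal/mol in electronic energy above the separated molecules at ωB97M-V/def2-TZVP//B3LYP-D3(BJ)/def2-SVP in the gas phase. On the height of this climb, the blind forecast of 27.0 kcal/mol for the barrier in electronic energy above the separated molecules at ωB97M-V/def2-TZVP//B3LYP-D3(BJ)/def2-SVP in the gas phase lies 14.1 kcal/mol over the calculated value.

Now you can walk through the other kinds of energy. Next in line comes a barrier of 14.6 kcal/mol in electronic energy with zero-point energy above the separated molecules at ωB97M-V/def2-TZVP//B3LYP-D3(BJ)/def2-SVP in the gas phase. The enthalpy of activation is the heat that must go in at constant pressure to bring the reactants to the saddle point, vibrations and thermal motion included. For this step you find a barrier of 13.8 kcal/mol in enthalpy above the separated molecules at ωB97M-V/def2-TZVP//B3LYP-D3(BJ)/def2-SVP in the gas phase.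

And the free energy? Here you meet a barrier of 27.2 kcal/mol in free energy (harmonic, 1 atm) above the separated molecules at ωB97M-V/def2-TZVP//B3LYP-D3(BJ)/def2-SVP in the gas phase. Change how the low modes are treated, and you arrive at a barrier of 27.7 kcal/mol in free energy (low modes after Grimme, 1 atm) above the separated molecules at ωB97M-V/def2-TZVP//B3LYP-D3(BJ)/def2-SVP in the gas phase. Now change the standard state. The harmonic figure becomes a barrier of 25.3 kcal/mol in free energy (harmonic, 1 M) above the separated molecules at ωB97M-V/def2-TZVP//B3LYP-D3(BJ)/def2-SVP in the gas phase. The figure with treated low modes becomes a barrier of 25.8 kcal/mol in free energy (low modes after Grimme, 1 M) above the separated molecules at ωB97M-V/def2-TZVP//B3LYP-D3(BJ)/def2-SVP in the gas phase.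

Where does the step lead? The calculation finds a -36.1 kcal/mol reaction energy in electronic energy between the minima at the two ends of the path at ωB97M-V/def2-TZVP//B3LYP-D3(BJ)/def2-SVP in the gas phase. Beside it stands a -34.0 kcal/mol reaction energy in electronic energy between the minima at the two ends of the path at B3LYP-D3(BJ)/def2-SVP in the gas phase. The third figure for the step is a -39.6 kcal/mol reaction energy in electronic energy between the separate, relaxed molecules of the two sides at ωB97M-V/def2-TZVP//B3LYP-D3(BJ)/def2-SVP in the gas phase. The blind forecast of -21.0 kcal/mol for the reaction energy in electronic energy between the separate, relaxed molecules of the two sides at ωB97M-V/def2-TZVP//B3LYP-D3(BJ)/def2-SVP in the gas phase lies 18.6 kcal/mol over the calculated value.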